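`c1c2[nH]c(c(c2cc(c1)Br)S(N1CCC(NC([CH:1]=[CH2:3])=O)CC1)(=O)=O)C(N)=O.C1[CH:5]CCCC1`

Student: How hard is it for the cyclohexyl radical to add to this substrate?

Tutor: At the saddle point, how far is the radical carbon C5 from the alkene carbon C3? Look at the drawing: `c1c2[nH]c(c(c2cc(c1)Br)S(N1CCC(NC([CH:1]=[CH2:3])=O)CC1)(=O)=O)C(N)=O.C1[CH:5]CCCC1>>c1(cc2c([nH]c(C(N)=O)c2S(N2CCC(NC(=O)[CH:1][CH2:3][CH:5]3CCCCC3)CC2)(=O)=O)cc1)Br`. The step is an attack of a carbon radical on the methylene end of an alkene that bears a carbonyl group. C5 is the ring carbon of the cyclohexyl radical that bears the unpaired electron. C3 is the methylene end of the alkene, and its neighbour C1 carries the carbonyl group of an amide. That amide nitrogen sits on a six-membered ring, whose own nitrogen is joined through a sulfonyl group to a brominated indole. As drawn, C3-C5 forms and nothing breaks. C3-C1 falls to a single bond, and in the product the unpaired electron stands on C1.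

What do the two bonds look like at the saddle point, and how high is the barrier to reach it? Take the new bond: the optimised structure shows C3-C5 of length 2.33 Å at the transition state, against C3-C5 measuring 1.55 Å at the end of the path. And the alkene bond? It appears as C3-C1 measuring 1.32 Å at the start of the path, C3-C1 measuring 1.35 Å at the transition state and C3-C1 measuring 1.48 Å at the product end.

Now the energy. For what comes next, gas-phase electronic energy is meant, counted from the partners' complex. The coordinates and energies were taken from OrbMol v2 (a neural network potential). This step has a barrier of 4.4 kcal/mol. Where does it finish? Its balance is a -27.0 kcal/mol reaction energy, from the first minimum to the last. The start is one located arrangement of the partners, in one conformer, which need not be the lowest. The potential approximates ωB97M-V with def2-TZVPD.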